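How far does the barrier of this step differ from one level of theory to another?

Begin with the ring of five reacting atoms at the saddle point, and read it off the reaction as drawn: `COC(=O)C[N+:3](=[CH2:9])[O-:6].COC[CH:1]=[CH2:2]>>COC[C@@H:1]1[CH2:9][N:3](CC(=O)OC)[O:6][CH2:2]1`. As drawn, from left to right, this step is a 1,3-dipolar cycloaddition of a nitrone to an alkene.

In the nitrone `[CH2:9]=[N+:3]([O-:6])CC(=O)OC`, C9 is a methylene end joined by a double bond to N3. N3 carries the formal positive charge and the side chain with the ester group, and O6 on N3 carries the formal negative charge. In the alkene `[CH2:2]=[CH:1]COC`, C1 and C2 share the double bond, and C1 bears the methoxymethyl group. Going round the ring of reacting atoms, we meet C9, N3, O6, C2 and C1. Two bonds form: C9-C1 and O6-C2. C9-N3 drops to a single bond, and C1-C2 drops to a single bond. This saddle point is endo.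

The saddle point and the minima on both sides were optimised at B3LYP-D3(BJ)/def2-SVP, and every other level is a single point on those geometries. Two questions are open. What barrier does each level give? And how far does each value stand from the value at the level of the geometry?

The level is B3LYP-D3(BJ)/def2-SVP in the gas phase, the energies are given in electronic energy and a barrier is counted from the separated molecules, unless something else is named. For the step as drawn, the calculation has a barrier of 3.9 kcal/mol at B3LYP-D3(BJ)/def2-SVP in the gas phase, in electronic energy, above the separated molecules. Now take the other levels, one functional after another and one basis set after another. The first single point yields a barrier of 13.4 kcal/mol at B3LYP/6-31G(d)//B3LYP-D3(BJ)/def2-SVP in the gas phase, in electronic energy, above the separated molecules. Beside it stands a barrier of 3.1 kcal/mol at B3LYP-D3(BJ)/6-31G(d)//B3LYP-D3(BJ)/def2-SVP in the gas phase, in electronic energy, above the separated molecules. A second functional enters with a barrier of 3.9 kcal/mol at M06-2X/6-31G(d)//B3LYP-D3(BJ)/def2-SVP in the gas phase, in electronic energy, above the separated molecules. That functional with the remaining basis set comes to a barrier of 7.7 kcal/mol at M06-2X/6-311+G(d,p)//B3LYP-D3(BJ)/def2-SVP in the gas phase, in electronic energy, above the separated molecules.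

What about the other end of the path, where the product stands against the two reactants? Take the levels in the same order. The level of the geometry has a reaction energy of -34.5 kcal/mol at B3LYP-D3(BJ)/def2-SVP in the gas phase, in electronic energy, between the separate, relaxed molecules of the two sides. The first single point yields a reaction energy of -29.8 kcal/mol at B3LYP/6-31G(d)//B3LYP-D3(BJ)/def2-SVP in the gas phase, in electronic energy, between the separate, relaxed molecules of the two sides. Beside it stands a reaction energy of -36.7 kcal/mol at B3LYP-D3(BJ)/6-31G(d)//B3LYP-D3(BJ)/def2-SVP in the gas phase, in electronic energy, between the separate, relaxed molecules of the two sides. The second functional brings a reaction energy of -44.9 kcal/mol at M06-2X/6-31G(d)//B3LYP-D3(BJ)/def2-SVP in the gas phase, in electronic energy, between the separate, relaxed molecules of the two sides. The remaining basis set comes to a reaction energy of -38.3 kcal/mol at M06-2X/6-311+G(d,p)//B3LYP-D3(BJ)/def2-SVP in the gas phase, in electronic energy, between the separate, relaxed molecules of the two sides.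

Now back to your question, with each barrier set against the one at the level of the geometry, again in the same order. Going from B3LYP-D3(BJ)/def2-SVP to B3LYP/6-31G(d)//B3LYP-D3(BJ)/def2-SVP, in electronic energy in the gas phase, raises the barrier, counted from the separated molecules, by 9.5 kcal/mol. For the second single point, going from B3LYP-D3(BJ)/def2-SVP to B3LYP-D3(BJ)/6-31G(d)//B3LYP-D3(BJ)/def2-SVP, in electronic energy in the gas phase, moves the barrier, counted from the separated molecules, by 0.8 kcal/mol: the two values count as about the same. With the second functional, going from B3LYP-D3(BJ)/def2-SVP to M06-2X/6-31G(d)//B3LYP-D3(BJ)/def2-SVP, in electronic energy in the gas phase, moves the barrier, counted from the separated molecules, by 0.0 kcal/mol: the two values count as about the same. Last, going from B3LYP-D3(BJ)/def2-SVP to M06-2X/6-311+G(d,p)//B3LYP-D3(BJ)/def2-SVP, in electronic energy in the gas phase, raises the barrier, counted from the separated molecules, by 3.8 kcal/mol.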